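Both reactions as drawn, the trifluoromethyl member `FC(F)(F)[C:3]([CH:1]=[C:9]=[O:7])=[O:6].[CH2:10]=[O:5]>>FC(F)(F)[C:3]1=[CH:1][C:9](=[O:7])[O:5][CH2:10][O:6]1` and the formyl member `O=C[C:3]([CH:1]=[C:9]=[O:7])=[O:6].[CH2:10]=[O:5]>>O=C[C:3]1=[CH:1][C:9](=[O:7])[O:5][CH2:10][O:6]1`. The pair shown is made of two reactions of a single class: from left to right as drawn, a [4+2] cycloaddition of an alpha-oxoketene with a carbonyl compound to a 1,3-dioxin-4-one each time.

Same in both: the left-hand side holds two molecules. One is the carbonyl compound, with C10 doubly bonded to O5. The other is the alpha-oxoketene, its chain running O7, C9, C1, C3, with O6 doubly bonded to C3. The right-hand side holds one molecule with a six-membered ring. That ring runs C3, C1, C9, O5, C10, O6, and O7 stays outside it, on C9.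

Two bonds are new on the right-hand side: O6-C10 and C9-O5. No link between two atoms is gone; the losses are double bonds. O6-C3 drops to a single bond, C10-O5 drops to a single bond, and C1-C9 drops to a single bond. C3-C1 rises to a double bond.

The one thing changed is the group on C3: a trifluoromethyl group in the trifluoromethyl member, a formyl group in the formyl member. On each side it is bonded directly to C3, an atom whose bonds change. On the left-hand side C3 is the carbonyl carbon bearing O6 and C1. On the right-hand side C3 is a ring carbon, and its neighbour O6 is one end of the new bond O6-C10.

Only the medium changes; the reaction energies stay electronic and at B3LYP-D3(BJ)/def2-SVP; for both members the reaction energy is taken between the separate, relaxed molecules of the two sides, right-hand side less left-hand side; the four numbers rest on the structures optimised in the gas phase; two reaction energies within 1.0 kcal/mol of each other are too close to call; otherwise the more negative one is named as the lower. In the gas phase the trifluoromethyl member shows a reaction energy of -35.2 kcal/mol, the formyl member one of -33.0 kcal/mol; the trifluoromethyl member's reaction energy is the lower of the two, by 2.2 kcal/mol. The trifluoromethyl member has a reaction energy of -34.0 kcal/mol in a conductor-like polarizable continuum model of acetonitrile, the formyl member one of -32.7 kcal/mol: a difference of 1.3 kcal/mol, and the trifluoromethyl member lies lower. The difference, the formyl member's reaction energy less the trifluoromethyl member's, is what a formal exchange would cost or give: the formyl member's reaction forwards together with the trifluoromethyl member's backwards. Putting the conductor-like model of acetonitrile in place of the gas phase shifts the trifluoromethyl member's reaction energy by +1.2 kcal/mol and the formyl member's by +0.3 kcal/mol; the difference reads +2.2 kcal/mol in the gas phase and +1.3 kcal/mol in the conductor-like model of acetonitrile and so changes by 0.9 kcal/mol. In this class, where 824 pairs of 468 reactions are counted, the median sizes are 1.7 kcal/mol for the shift of a reaction energy and 0.5 kcal/mol for the change of a difference; in eight pairs out of ten the change stays at 1.1 kcal/mol or less; a lower member can be named in the gas phase in 551 pairs: in the conductor-like model of acetonitrile the same member is lower in 502, the other in 1, and the call is too close in 48; this pair is part of that count. For a pair of the class that was not counted, carry the difference in the gas phase over unchanged; eight times out of ten the difference in the conductor-like model of acetonitrile lies within 1.1 kcal/mol of that; the ranking is kept in 502 of 551 ranked pairs; single reaction energies are shifted at least twice as much, 1.7 kcal/mol against 0.5 kcal/mol in the median; the counts compare one setting with the other and give no verdict on the continuum model. Carried over unchanged, this pair's difference would be off by 0.9 kcal/mol, within the 1.1 kcal/mol allowed; the trifluoromethyl member stays the lower member, in the gas phase and in the conductor-like model of acetonitrile.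

How often such an estimate holds was counted on some computed cases of the class; for further cases it may hold less often.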